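`CC(=O)N(C)[C@H]1C[C@@:9]2(C)[N:3]=[N:6][C@@H:5]1[N:7]=[N:4]2`

Two bonds have to break, C9-N4 and N7-C5, and the bonds to be made arise between atoms already joined: `CC(=O)N(C)[C@H]1C[C@@:9]2(C)[N:3]=[N:6][C@@H:5]1[N:7]=[N:4]2>>CC(=O)N(C)[C@H]1C[C:9](C)=[N:3][N:6]=[CH:5]1.[N:7]#[N:4]`.

As drawn, from left to right, this step is a retro-Diels-Alder loss of dinitrogen from the bicyclic adduct of an azine and an alkene.

What is the reactant? It is the bicycle `CC(=O)N(C)[C@H]1C[C@:9]2(C)[N:4]=[N:7][C@H:5]1[N:6]=[N:3]2`, with C9 and C5 as its bridgeheads. Three bridges of two atoms each run between them: N3 and N6 joined by a double bond, N4 and N7 joined by a double bond, and two saturated carbons.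

What sits at the reacting atoms? C9 carries a methyl group and the methylene carbon of the carbon bridge. C5 carries a hydrogen and the bridge carbon that bears the amide nitrogen, which in turn holds an acetyl group and a methyl group.

What comes out? N4 and N7 leave as `[N:7]#[N:4]`, and N4-N7 rises to a triple bond. The remaining ring is the six-membered `CC(=O)N(C)[C@@H]1[CH:5]=[N:6][N:3]=[C:9](C)C1`: C9-N3 rises to a double bond, C5-N6 rises to a double bond, and N6-N3 drops to a single bond.

The geometries come from B3LYP-D3(BJ)/def2-SVP; the barriers, electronic energies in the gas phase, count from the reactant at its lowest located minimum.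

Between B3LYP/def2-SVP and B3LYP-D3(BJ)/def2-SVP this step's barrier moves by +0.5 kcal/mol: from 8.8 kcal/mol to 9.3 kcal/mol. The 376 steps of its class computed alike show +0.3 kcal/mol in the median for that change, eight of ten between +0.1 kcal/mol and +0.6 kcal/mol: this step lies inside that span. A small median move, +0.3 kcal/mol: the allowance is what to mind; the barrier at B3LYP-D3(BJ)/def2-SVP of a next step computed alike is estimated by its barrier at B3LYP/def2-SVP with the class's median added, give or take 0.3 kcal/mol: in the class itself that held for eight of ten or more of the steps. This step's own barriers, 8.8 kcal/mol at B3LYP/def2-SVP and 9.3 kcal/mol at B3LYP-D3(BJ)/def2-SVP, differ by 0.5 kcal/mol; once the median is added the distance is 0.2 kcal/mol (the sum: 9.1 kcal/mol): within the allowance. The 376 steps counted include this step.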